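Let us put the step on the board: `[CH2:9]=[N+:7]=[N-:5].C[Si](C)(C)[C:3]#[CH:8]>>C[Si](C)(C)[C:3]1=[CH:8][N:5]=[N:7][CH2:9]1`.

We read the groups first. The trimethylsilyl group sits on C3, and C8 carries one hydrogen. C9 is a methylene end joined to N7, and N5 is the terminal nitrogen.

As drawn, from left to right, this step is a 1,3-dipolar cycloaddition of a diazo compound to an alkyne.

Two bonds form, C9-C3 and N5-C8. C9-N7 drops to a single bond. C3-C8 drops to a double bond. The product ring holds five atoms: C3, C8, N5, N7 and C9.

How high should the climb be? The forecaster reasoned that the silyl group would polarize the alkyne and make C3 the electrophilic end, which is probably mistaken: a silyl group usually makes the far carbon, here C8, the electrophilic one. It expected repulsion between the silyl methyls and the methylene of the dipole to raise the barrier somewhat. It thought a weakly pi-accepting silyl group would narrow the frontier gap slightly. The forecaster judged that the balance would leave the barrier a little above that of the parent with bare acetylene.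

And the whole step? The forecaster expected the exchange of two pi bonds for two new sigma bonds to make the step run downhill. It expected relief of the unstable diazo group to add to that gain. It assumed the silyl group would change this only slightly.

Before any energy goes on the board, we agree on how to read it: unless the sentence names something else, read every energy as electronic energy at ωB97M-V/def2-TZVP on geometries from B3LYP-D3(BJ)/def2-SVP in the gas phase and every barrier as measured from the separated molecules.

The saddle point stands at a barrier that comes to 16.5 kcal/mol above the separated molecules, in electronic energy at ωB97M-V/def2-TZVP//B3LYP-D3(BJ)/def2-SVP in the gas phase.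

The blind forecast of 15.0 kcal/mol for the barrier in electronic energy above the separated molecules at ωB97M-V/def2-TZVP//B3LYP-D3(BJ)/def2-SVP in the gas phase lies 1.5 kcal/mol under the calculated value and counts as a hit.

Now, from where do we count? The two partners also form a complex, and that minimum is a starting point of its own. How far apart do the two zeros lie? Counted from the complex of the two partners the barrier in electronic energy at B3LYP-D3(BJ)/def2-SVP in the gas phase is 3.9 kcal/mol higher than counted from the separated molecules. One caution: in a basis of this size each partner borrows the other's basis functions once the two are close, which lowers the complex and the transition state by a few kcal/mol against the separated molecules (basis-set superposition).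

We keep the complex as the zero and write down a barrier that comes to 19.0 kcal/mol above the complex of the two partners, in electronic energy at ωB97M-V/def2-TZVP//B3LYP-D3(BJ)/def2-SVP in the gas phase.

Next we hold the structures still and change the functional. Keeping the structures of the saddle point and of the minima on both sides as B3LYP-D3(BJ)/def2-SVP gave them, the barrier in electronic energy above the separated molecules in the gas phase is 12.7 kcal/mol at B3LYP-D3(BJ)/def2-SVP, 15.9 kcal/mol at M06-2X/6-311+G(d,p), 11.8 kcal/mol at PBE0-D3(BJ)/def2-SVP, 15.9 kcal/mol at ωB97X-D/def2-SVP and 16.5 kcal/mol at ωB97M-V/def2-TZVP.

We take the shifts one at a time. Set against B3LYP-D3(BJ)/def2-SVP, M06-2X/6-311+G(d,p)//B3LYP-D3(BJ)/def2-SVP raises the barrier, counted from the separated molecules, by 3.2 kcal/mol; both barriers are in electronic energy in the gas phase. In the same comparison, set against B3LYP-D3(BJ)/def2-SVP, ωB97X-D/def2-SVP//B3LYP-D3(BJ)/def2-SVP raises the barrier, counted from the separated molecules, by 3.2 kcal/mol; both barriers are in electronic energy in the gas phase. Last on the board, set against B3LYP-D3(BJ)/def2-SVP, PBE0-D3(BJ)/def2-SVP//B3LYP-D3(BJ)/def2-SVP moves the barrier, counted from the separated molecules, by 0.9 kcal/mol: the two values count as about the same; both barriers are in electronic energy in the gas phase.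

Now we follow the path to where it leads.

The step carries a reaction energy of -50.9 kcal/mol between the separate, relaxed molecules of the two sides, in electronic energy at ωB97M-V/def2-TZVP//B3LYP-D3(BJ)/def2-SVP in the gas phase.

The blind forecast of -47.0 kcal/mol for the reaction energy in electronic energy between the separate, relaxed molecules of the two sides at ωB97M-V/def2-TZVP//B3LYP-D3(BJ)/def2-SVP in the gas phase lies 3.9 kcal/mol over the calculated value.

The path carries a reaction energy of -48.4 kcal/mol between the minima at the two ends of the path, in electronic energy at ωB97M-V/def2-TZVP//B3LYP-D3(BJ)/def2-SVP in the gas phase.

The path also has a reaction energy of -45.9 kcal/mol between the minima at the two ends of the path, in electronic energy at B3LYP-D3(BJ)/def2-SVP in the gas phase.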